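What does it cost to bend the two molecules of this step into the shape of its saddle point, and what do they get back there? The step as drawn is `CC(C)(C1CCC1)[C:1]#[CH:8].C[S:3][OH:2]>>CC(C)(C1CCC1)[C:1](=[CH2:8])[S@:3](C)=[O:2]`. As drawn, from left to right, this step is a syn addition of a sulfenic acid to an alkyne over five centres, giving the vinyl sulfoxide. Partner A is `[CH:8]#[C:1]C(C)(C)C1CCC1`, which bears C1 and C8, and partner B is `C[S:3][OH:2]`, which bears O2, S3 and H2.

Partner A carries a quaternary carbon with two methyl groups and a four-membered ring. That carbon stands on C1, and C8 is the terminal end of the triple bond, with one hydrogen of its own. In partner B, S3 carries a methyl group and O2, and O2 carries H2. Reading across the arrow, two bonds form, C8-H2 and C1-S3, and one breaks, O2-H2. C8-C1, triple in partner A, is double in the product, and O2-S3, single in partner B, is double in the product as drawn. Do these changes run as a single event along the path, and how long are the three bonds at the saddle point?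

The optimised transition state, with a single imaginary frequency of 903i cm-1, has 1.44 Å for C8-H2 and 2.42 Å for C1-S3 and 1.16 Å for O2-H2 at the transition state. The ends of the path supply the reference lengths: O2-H2 measuring 0.98 Å at the reactant end of the path, C8-H2 measuring 1.10 Å at the product end of the path and C1-S3 measuring 1.86 Å. For what comes next, the bond orders are of Wiberg's kind, in the IAO basis and the charges are IAO charges, at B3LYP-D3(BJ)/def2-SVP. How far has each bond come? Bond by bond, C8-H2 has made 39% of its change in bond order at the transition state, C1-S3 has made 44% of its change in bond order and O2-H2 has made 39% of its change in bond order. On average the three forming and breaking bonds stand at 41% of their change in bond order, and the saddle point is central. The path runs in one stage, and along the path O2-H2 and C8-H2 change together.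

Which atoms carry the motion across the saddle point? C8-H2 makes up 54% of the stretching of the three forming and breaking bonds in the imaginary mode, O2-H2 makes up 45% of the stretching of the three forming and breaking bonds in the imaginary mode and C1-S3 makes up 1% of the stretching of the three forming and breaking bonds in the imaginary mode.

Which partner gives electrons? Partner B has given up 0.14 e of charge at the transition state, and partner A has taken up 0.14 e of charge at the transition state. The sulfur atom appears as S3 with a charge of 0.33 e at the reactant end of the path and S3 with a charge of 0.60 e at the transition state. The terminal carbon appears as C8 with a charge of -0.26 e at the reactant end of the path and C8 with a charge of -0.37 e at the transition state. Among the frontier orbitals, the gap from the HOMO of partner A to the LUMO of partner B at B3LYP-D3(BJ)/def2-SVP, 7.1 eV, and the gap from the HOMO of partner B to the LUMO of partner A at B3LYP-D3(BJ)/def2-SVP, 7.3 eV, are about the same.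

The question of cost remains. Unless something else is named, barriers are counted from the separated molecules and given in electronic energy, in the gas phase, at ωB97M-V/def2-TZVP//B3LYP-D3(BJ)/def2-SVP. The calculation gives a 14.6 kcal/mol barrier at ωB97M-V/def2-TZVP//B3LYP-D3(BJ)/def2-SVP in the gas phase, in electronic energy, above the separated molecules. The opening question concerns the separate price of bending each partner and the return once they meet. Here, the electronic distortion energy of partner A at B3LYP-D3(BJ)/def2-SVP in the gas phase, 23.2 kcal/mol, is larger than that of partner B, 18.9 kcal/mol. The 23.2 kcal/mol of electronic energy to distort partner A, the 18.9 kcal/mol of electronic energy to distort partner B and the electronic interaction energy of -33.7 kcal/mol between them add up to the barrier of 8.4 kcal/mol in electronic energy above the separated molecules at B3LYP-D3(BJ)/def2-SVP in the gas phase.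

Where does the step end? It ends at a -26.9 kcal/mol reaction energy at ωB97M-V/def2-TZVP//B3LYP-D3(BJ)/def2-SVP in the gas phase, in electronic energy, between the separate, relaxed molecules of the two sides.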